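I start with the drawing: `COC[CH2:5][OH:6].CS(=O)(=O)/[N:8]=[CH:1]/C>>COC[CH:5]=[O:6].CS(=O)(=O)[NH:8][CH2:1]C`. C5 carries the hydroxyl oxygen O6, the hydrogen H5 and a methoxymethyl group. O6 carries H6. On the other partner, N8 carries a methanesulfonyl group. C1 carries a methyl group, and a double bond joins C1 to N8.

As drawn, from left to right, this step is an uncatalysed transfer of two hydrogens from an alcohol to an imine.

So what must change? Two bonds form: H5-C1 and H6-N8. Two bonds break: H5-C5 and O6-H6. C5-O6 rises to a double bond. C1-N8 drops to a single bond. That much is fixed by the drawing, and I commit to it.

Now the expectations, one at a time. The forecaster reasoned that the sulfonyl group would make C1 a strong acceptor for H5. It reasoned that N8 would be a weak acceptor for H6. The forecaster judged the carbon-hydrogen bond at C5 to be the hardest to break. The forecaster expected H5-C1 to change before H6-N8, and it reasoned that H6 would finish its move as negative charge gathered on N8. Both hydrogens should cross one saddle with no intermediate between. With a strong carbon-hydrogen bond breaking and little stabilisation, the barrier should be high. The forecaster assumed that the reaction would be roughly thermoneutral, so the transition state should be central.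

I write those down and turn to the calculation. The setting, unless another is named: electronic energy, B3LYP-D3(BJ)/def2-SVP, the gas phase, with a barrier measured from the complex of the two partners. Bond orders are Wiberg bond orders in the IAO basis.

I walk the path from the reactant end. I watch H5 and H6 and all four labelled bonds. At 4% of the stretch of the path in which the bonds change, the electronic energy at B3LYP-D3(BJ)/def2-SVP in the gas phase is 17.5 kcal/mol above the complex of the two partners, with H5-C1 at 1.82 Å (bond order 0.07), H6-N8 at 1.72 Å (0.12), H5-C5 at 1.10 Å (0.87), O6-H6 at 0.98 Å (0.76).

Where does the transition state lie? The transition state lies at 50% of the stretch of the path in which the bonds change. The blind forecast that the transition state would be central holds: the four forming and breaking bonds have made 47% of their change in bond order at the transition state, on average: by that measure (under 40% early, over 60% late) it is central; where it lies on the way, in per cent of the stretch, is another measure.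

How high is the saddle? The calculation gives a barrier of 37.9 kcal/mol in electronic energy above the complex of the two partners at ωB97M-V/def2-TZVP//B3LYP-D3(BJ)/def2-SVP in the gas phase. On the path itself the climb comes out as a barrier of 33.4 kcal/mol in electronic energy above the complex of the two partners at B3LYP-D3(BJ)/def2-SVP in the gas phase. The blind forecast of 31.0 kcal/mol for the barrier in electronic energy above the complex of the two partners at B3LYP-D3(BJ)/def2-SVP in the gas phase lies 2.4 kcal/mol under the calculated value.

Do the four bonds change together or one after the other? H5-C1, H6-N8, H5-C5 and O6-H6 are about equally far along at the transition state. I check the two forming bonds, H5-C1 and H6-N8, one by one. H5-C1 is half changed at 52% of the stretch of the path in which the bonds change, and H6-N8 is half changed at 50% of that stretch. As to the sequence, the blind forecast that H5-C1 would change before H6-N8 along the path stays open: the calculation does not settle it. The forecast that the path would run in one stage holds: the path has a single stage.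

I move on to the other side of the saddle. Now I read H5-C5 and O6-H6. At 96% of the stretch of the path in which the bonds change, the electronic energy at B3LYP-D3(BJ)/def2-SVP in the gas phase is 12.0 kcal/mol above the complex of the two partners, with H5-C1 at 1.11 Å (bond order 0.87), H6-N8 at 1.03 Å (0.83), H5-C5 at 1.85 Å (0.06), O6-H6 at 1.71 Å (0.08).

The path goes on beyond the point at 96% of that stretch: the energy there is still 14.9 kcal/mol above the minimum at the product end of the path. The calculation arrives at a reaction energy that comes to -2.9 kcal/mol in electronic energy between the minima at the two ends of the path at B3LYP-D3(BJ)/def2-SVP in the gas phase.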